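`[F-:3].C/C=C/[CH2:7][Br:8]`

Notes to self on what "the barrier" means for this step. Bonds to start with: F3-C7 forms and C7-Br8 breaks, and that is the whole list. The reaction is `[F-:3].C/C=C/[CH2:7][Br:8]>>C/C=C/[CH2:7][F:3].[Br-:8]`. The anion `[F-]` arrives at the methylene carbon C7 of `C/C=C/CBr`, that carbon sits next to the double bond, and the bromine leaves as `[Br-]`, with `C/C=C/CF` as the organic product.

Open questions: how high is the saddle point, in which kind of energy, and counted from where?

Convention before any number: barriers are counted from the separated molecules; the geometries were optimised in that medium too; unless something else is named they are given in electronic energy, in a conductor-like polarizable continuum model of acetonitrile, at ωB97M-V/def2-TZVP//B3LYP-D3(BJ)/ma-def2-SVP (with p functions on hydrogen). In that convention the calculation finds a 6.4 kcal/mol barrier in electronic energy above the separated molecules at ωB97M-V/def2-TZVP//B3LYP-D3(BJ)/ma-def2-SVP (with p functions on hydrogen) in a conductor-like polarizable continuum model of acetonitrile.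

Now walk through the kinds of energy, same saddle point throughout. Zero-point energy is the opening correction: going from electronic energy to electronic energy with zero-point energy at B3LYP-D3(BJ)/ma-def2-SVP (with p functions on hydrogen) in a conductor-like polarizable continuum model of acetonitrile moves the barrier, counted from the separated molecules, by 0.2 kcal/mol, which counts as about the same. Then the thermal terms: going from electronic energy to enthalpy at B3LYP-D3(BJ)/ma-def2-SVP (with p functions on hydrogen) in a conductor-like polarizable continuum model of acetonitrile moves the barrier, counted from the separated molecules, by 0.5 kcal/mol, which counts as about the same. The enthalpy figure to write down is a 5.9 kcal/mol barrier in enthalpy above the separated molecules at ωB97M-V/def2-TZVP//B3LYP-D3(BJ)/ma-def2-SVP (with p functions on hydrogen) in a conductor-like polarizable continuum model of acetonitrile. Free energy is the next stop, and here going from electronic energy to free energy (harmonic, 1 atm) at B3LYP-D3(BJ)/ma-def2-SVP (with p functions on hydrogen) in a conductor-like polarizable continuum model of acetonitrile raises the barrier, counted from the separated molecules, by 6.4 kcal/mol. The number itself comes out as a 12.8 kcal/mol barrier in free energy (harmonic, 1 atm) above the separated molecules at ωB97M-V/def2-TZVP//B3LYP-D3(BJ)/ma-def2-SVP (with p functions on hydrogen) in a conductor-like polarizable continuum model of acetonitrile.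

What happens when the low modes get the other treatment? With that treatment I have a 13.0 kcal/mol barrier in free energy (low modes after Grimme, 1 atm) above the separated molecules at ωB97M-V/def2-TZVP//B3LYP-D3(BJ)/ma-def2-SVP (with p functions on hydrogen) in a conductor-like polarizable continuum model of acetonitrile.

Then the standard state. The standard state of a free energy is the reference concentration or pressure assigned to every species, and for dissolved species the molar one is the natural choice. With that reference the result is an 11.1 kcal/mol barrier in free energy (low modes after Grimme, 1 M) above the separated molecules at ωB97M-V/def2-TZVP//B3LYP-D3(BJ)/ma-def2-SVP (with p functions on hydrogen) in a conductor-like polarizable continuum model of acetonitrile. As a shift, going from electronic energy to free energy (low modes after Grimme, 1 M) at B3LYP-D3(BJ)/ma-def2-SVP (with p functions on hydrogen) in a conductor-like polarizable continuum model of acetonitrile raises the barrier, counted from the separated molecules, by 4.7 kcal/mol.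

Second axis: the starting point of the count. Two partners meet here, an anion and a neutral bromide. How high is the climb when it is counted from the complex of the two partners? Back in the opening kind of energy, the computed value is an 8.8 kcal/mol barrier in electronic energy above the complex of the two partners at ωB97M-V/def2-TZVP//B3LYP-D3(BJ)/ma-def2-SVP (with p functions on hydrogen) in a conductor-like polarizable continuum model of acetonitrile. With the molar reference and the treated low modes it is a 9.7 kcal/mol barrier in free energy (low modes after Grimme, 1 M) above the complex of the two partners at ωB97M-V/def2-TZVP//B3LYP-D3(BJ)/ma-def2-SVP (with p functions on hydrogen) in a conductor-like polarizable continuum model of acetonitrile. And how distant are the two zeros at the level of the geometries? There the barrier in electronic energy at B3LYP-D3(BJ)/ma-def2-SVP (with p functions on hydrogen) in a conductor-like polarizable continuum model of acetonitrile counted from the complex of the two partners and that counted from the separated molecules lie 0.6 kcal/mol apart, which counts as about the same. Keep basis-set superposition in mind: with a double-zeta basis, partners that sit close use each other's basis functions, so the complex and the saddle point both come out a few kcal/mol too low relative to the separated molecules.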